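The forecaster thought of ring size before anything else. The step is drawn as `C/[C:1](N)=[C:4](\C)C[C:9](N)=[O:7]>>C[C:1]1(N)[O:7][C:9]2(N)C[C:4]21C`.

C1 carries an amino group and a methyl group and is double-bonded to C4. C4 carries a second methyl group and a methylene, and that methylene leads to C9, the carbon of the amide group, which is double-bonded to O7. On the right of the arrow C9-C4 and C1-O7 are new bonds, and C1-C4 and C9-O7 each drop to a single bond. Two rings result: a four-membered ring of C1, O7, C9 and C4, and a three-membered ring of C9, the methylene and C4, and these two rings share one bond.

What should the top of the path look like? The forecaster reasoned that two small rings closing in one motion would make the step strongly uphill. The forecaster concluded that the transition state of such a step should be late, with a structure close to that of the bicyclic end of the path.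

Which new bond should form ahead of the other? The forecaster reasoned that the amino group on C1 would push electron density onto C4, and that C4 would then attack C9. The forecaster expected O7 to swing in and close onto C1 last.

How long should the two bonds be at the top? The forecaster pictured C9-C4 as already short and C1-O7 as longer, and it expected both to be on the way toward their final lengths.

And how high should the barrier be? The forecaster reasoned that a thermal closure of this type would be forbidden in the concerted sense, and that this and the small rings would both push the barrier up. It concluded with one figure for the barrier and one length for each new bond.

What does the closing of the rings cost? What follows is electronic energy at ωB97M-V/def2-TZVP on geometries from B3LYP-D3(BJ)/def2-SVP in the gas phase wherever nothing else is named, with each barrier counted from the minimum at the reactant end of the path. The calculation gives a reaction energy of 39.6 kcal/mol in electronic energy between the minima at the two ends of the path at ωB97M-V/def2-TZVP//B3LYP-D3(BJ)/def2-SVP in the gas phase. The climb to the saddle point is the next question. On the geometries optimised at B3LYP-D3(BJ)/def2-SVP, the saddle point's and those of the minima on both sides, the barrier in electronic energy above the minimum at the reactant end of the path in the gas phase comes to 67.7 kcal/mol at B3LYP-D3(BJ)/def2-SVP, 67.0 kcal/mol at M06-2X/def2-TZVP and 65.7 kcal/mol at ωB97M-V/def2-TZVP. The blind forecast of 55.0 kcal/mol for the barrier in electronic energy above the minimum at the reactant end of the path at ωB97M-V/def2-TZVP//B3LYP-D3(BJ)/def2-SVP in the gas phase was 10.7 kcal/mol too low.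

Where do the two new bonds stand at the top of that climb? The optimised structure has C9-C4 at 1.62 Å at the transition state. The forecast of 1.82 Å for C9-C4 was 0.20 Å too long. Then comes C9-C4 at 1.51 Å at the product end of the path.

The closure at oxygen is the other distance to look at. Here the same structure carries C1-O7 at 2.22 Å at the transition state. The forecast of 2.02 Å for C1-O7 was 0.20 Å too short. Then comes C1-O7 at 1.49 Å at the product end of the path.

What do the electrons do meanwhile? By bond order is meant the Wiberg bond order in the IAO basis, by charge the IAO charge, at B3LYP-D3(BJ)/def2-SVP. The two new bonds show a bond order of 0.70 for C9-C4 at the transition state and a bond order of 0.23 for C1-O7. The two drawn double bonds stand at a bond order of 1.05 for C1-C4 and a bond order of 1.19 for C9-O7. For the charges, the calculation sets 0.12 e on C1 at the reactant end of the path beside 0.31 e on C1 at the transition state. Oxygen has -0.50 e on O7 at the reactant end of the path beside -0.69 e on O7 at the transition state.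

How far has each new bond come, then, and where on the path does the saddle point lie? C9-C4 has made 77% of its change in bond order, and C1-O7 has made 27% of its change in bond order. The two forming bonds have made 52% of their change in bond order on average, with a synchronicity of 0.52 at the transition state. C9-C4 is further along than C1-O7 at the transition state, and the path has a single stage. The blind forecast that the transition state would be late does not hold: the transition state is central.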